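In `C[C:3](C)([C:6]#[CH:2])[O:9][S@@:1](=O)c1ccc(F)cc1>>C[C:3](C)=[C:6]=[CH:2][S:1](=O)(c1ccc(F)cc1)=[O:9]`, C2-S1 has to be made and C3-O9 has to be broken. The step drawn here, read from left to right, is a [2,3] rearrangement of a propargyl sulfinate to an allenyl sulfone. The reactant is a sulfinate ester. Its sulfur, S1, is a stereocentre as drawn and carries three groups: an unlabelled oxygen joined by a double bond, a phenyl ring with fluorine para to S1, and O9, the single-bonded oxygen of the ester link. O9 joins S1 to C3, a tertiary carbon that bears two methyl groups and the alkyne. That alkyne is C6 triple-bonded to C2, a terminal carbon carrying one hydrogen. The reacting atoms are strung in the order S1, O9, C3, C6, C2, and the two ends of this chain, S1 and C2, are the partners of the new bond. At the saddle point these reacting atoms form a ring of five atoms. In the product, C2 bears S1 and its one hydrogen. C2-C6 drops from a triple to a double bond. C6-C3 rises to a double bond, and C6 now stands between two double bonds, the allene unit. C3 bears no oxygen now, only its two methyl groups and the double bond to C6. O9-S1 rises to a double bond, and S1, with two doubly bonded oxygens, is no longer a stereocentre as drawn. Geometries from B3LYP-D3(BJ)/def2-SVP; on them electronic energies in the gas phase, barriers from the reactant at its lowest located minimum. +0.3 kcal/mol: by so much this step's barrier moves from B3LYP-D3(BJ)/def2-SVP, 30.1 kcal/mol, to ωB97M-V/def2-TZVP, 30.4 kcal/mol. In its class the 85 steps computed alike have a median move of -4.6 kcal/mol; the middle eight tenths reach from -6.4 kcal/mol to +0.5 kcal/mol: this step lies inside that span. The class's median move, -4.6 kcal/mol, is smaller than the allowance, so it is the allowance that counts; for a next step computed alike expect the barrier at ωB97M-V/def2-TZVP within 5.1 kcal/mol of its barrier at B3LYP-D3(BJ)/def2-SVP plus the class's median: eight of ten or more of the counted steps lay inside. Left as it stands, this step's 30.1 kcal/mol at B3LYP-D3(BJ)/def2-SVP lies 0.3 kcal/mol from its barrier at ωB97M-V/def2-TZVP; after the median is added the sum, 25.5 kcal/mol, stands 4.9 kcal/mol away, within the allowance; here the barrier at B3LYP-D3(BJ)/def2-SVP taken as it is lies nearer than the sum. This step does not belong to the 85 steps counted.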